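`C[CH:9]=[N+:5]=[N-:1].COC(=O)[C:3]#[N:2]`

Ring first: at the saddle point the reacting atoms make a ring of five, C9, N5, N1, N2 and C3, and every bond that changes lies on it.

The reaction as drawn: `C[CH:9]=[N+:5]=[N-:1].COC(=O)[C:3]#[N:2]>>COC(=O)[C:3]1=[N:2][N:1]=[N:5][C@@H:9]1C`. As drawn, from left to right, this step is a 1,3-dipolar cycloaddition of a diazo compound to a nitrile.

Note on the diazo partner: it is diazoethane. C9 carries the methyl group and one hydrogen, and it is double-bonded to N5. N5 is the middle atom of the chain and has the formal plus charge. N1 is the end atom of the chain, has the formal minus charge and carries nothing else.

The nitrile partner is methyl cyanoformate. C3 is triple-bonded to N2, and N2 is a terminal atom with no substituent. On its other side C3 holds the carbonyl carbon of the methyl ester group, so the cyano group and the ester group are joined directly, with no carbon between them.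

Now the bonds. The chain has C9 and N1 as its ends, and the nitrile offers C3 and N2. Two bonds form: C9-C3 forms, and N1-N2 forms. C9-N5 drops to a single bond. C3-N2 drops to a double bond. The ester group, the methyl group and the hydrogen on C9 are drawn the same on both sides of the arrow.

What is new in the product: a five-membered ring of two carbons and three nitrogens, closed through C9-C3 and N1-N2, with no formal charges left. C9 now bears four single bonds, to C3, N5, the methyl group and the hydrogen, and it is a stereocentre, drawn as one configuration. C3 bears the ester group and its double bond to N2.

Counted from the separated molecules; in this class two molecules meet at the saddle point; all at B3LYP-D3(BJ)/def2-SVP, geometries and harmonic frequencies too, as ideal gases at 298.15 K and 1 atm each. A Gibbs free energy of activation adds to the electronic barrier the changes in zero-point energy, thermal enthalpy and, times minus the temperature, entropy. In electronic energy 7.3 kcal/mol, in free energy 21.4 kcal/mol: this reaction's correction comes to +14.1 kcal/mol. By itself the entropy term is +13.4 kcal/mol: two molecules that moved freely are one unit at the saddle point, and that motion is now vibration. 47 reactions of the class are counted: their median correction is +13.9 kcal/mol, and four of five run from +12.7 kcal/mol to +14.6 kcal/mol; here it lies inside that range. A margin of 1.2 kcal/mol around the electronic barrier plus 13.9 kcal/mol took in at least four in five of these reactions: keep it for a further reaction. 7.3 kcal/mol plus 13.9 kcal/mol makes 21.2 kcal/mol; computed: 21.4 kcal/mol; the gap, 0.2 kcal/mol, lies inside the margin.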